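The bonds to be made and broken stand in the reaction as drawn, `C[CH:1]=[O:3].C=[C:8](C)[CH2:4][NH2:9]>>[NH:9]=[CH2:4].C=[C:8](C)[CH:1](C)[OH:3]`: C1-C8 and O3-H9 form, C8-C4 and N9-H9 break. A class here gathers steps in which the same bonds change; in this step a carbon-carbon bond forms, a hydrogen-oxygen bond forms, a carbon-carbon bond breaks, a hydrogen-nitrogen bond breaks, a carbon-nitrogen single bond becomes a double bond and a carbon-oxygen double bond becomes a single bond; its fellow members are steps that start from two molecules, from a public data set, recomputed here. Membership goes by the changing bonds and by which of them share an atom, not by what else the molecules bear; the largest member has 10 non-hydrogen atoms. One reactant, `C[CH:1]=[O:3]`, is acetaldehyde: its carbonyl carbon C1 bears a methyl group and a hydrogen and is double-bonded to O3, which carries no hydrogen. The other, `C=[C:8](C)[CH2:4][NH2:9]`, is a primary amine with a carbon-carbon double bond. Its N9 bears two hydrogens, one of them H9, and is singly bonded to the methylene carbon C4. C4 bears two hydrogens and is joined to C8, and C8 carries a methyl group and a double bond to a methylene end. C4-N9 rises to a double bond, and C1-O3 drops to a single bond. At the saddle point the reacting atoms C1, C8, C4, N9, H9 and O3 form a ring of six atoms. The products are methanimine, `[CH2:4]=[NH:9]`, in which the new double bond joins C4 to N9 and N9 bears one hydrogen, and the secondary alcohol `C=[C:8](C)[CH:1](C)[OH:3]`, in which C1 now bears C8 beside its methyl group and hydrogen, O3 is a hydroxyl oxygen bearing the former H9, and C8 bears C1 in place of C4. The two barriers are taken from the separated molecules; one level serves throughout, B3LYP-D3(BJ)/def2-SVP, for geometries and harmonic frequencies too; free energies are for ideal gases at 1 atm each, 298.15 K; in this class two molecules meet at the saddle point. Zero-point energy, thermal enthalpy and entropy all change on the way up; the first two changes, and minus the temperature times the third, make the electronic barrier a free energy of activation. In free energy the barrier of this step reads 62.4 kcal/mol, in electronic energy 50.0 kcal/mol: they differ by the correction, +12.4 kcal/mol. By itself the entropy term is +13.8 kcal/mol: two molecules that moved freely are one unit at the saddle point, and that motion is now vibration. Four in five of 92 counted steps of the class show a correction from +9.6 kcal/mol to +12.6 kcal/mol, median +11.3 kcal/mol; this step's correction lies inside that range. An estimate for a further step of the class: its electronic barrier and 11.3 kcal/mol on top, give or take 1.7 kcal/mol; at least four counted steps in five bear that out. 50.0 kcal/mol plus 11.3 kcal/mol makes 61.3 kcal/mol; computed: 62.4 kcal/mol; the gap, 1.1 kcal/mol, lies inside the margin. This step's electronic barrier is better taken from ωB97M-V/def2-TZVP, which on the same geometries gives 59.5 kcal/mol.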